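We stand at the board and put up what the forecaster saw first: `FC(F)(F)[C:5]#[N+:1][O-:4].COC(=O)O[CH:2]=[C:9](C)C>>COC(=O)O[C@H:2]1[C:5](C(F)(F)F)=[N:1][O:4][C:9]1(C)C`. As drawn, from left to right, this step is a 1,3-dipolar cycloaddition of a nitrile oxide to an alkene. Partner A is `[O-:4][N+:1]#[C:5]C(F)(F)F`, which bears N1, O4 and C5, and partner B is `COC(=O)O[CH:2]=[C:9](C)C`, which bears C2 and C9.

The forecaster reasoned that the trifluoromethyl group on C5 would pull down the frontier orbitals of partner A and make it an electrophilic dipole. The forecaster judged partner B an electron-rich alkene with its carbonate oxygen on C2 and two methyl groups on C9. The main flow of electrons should then run from the filled orbital of the alkene into the empty orbital of the dipole. The forecaster reasoned that this polarization on both partners would leave the two forming bonds unequal at the transition state. It expected a short C5-C2 distance there. The forecaster expected O4-C9 to stay long at a tertiary carbon with a weaker oxygen-carbon interaction. The forecaster argued that the two methyl groups on C9 would raise the cost of pyramidalizing that centre and push the oxygen out.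

How high should the climb be? The forecaster expected the trifluoromethyl group to make the addition easier. It reasoned that the methyl groups on C9 and the lost conjugation of the carbonate oxygen would work the other way. The forecaster judged that these effects would combine into one estimate for the barrier. The forecaster inferred an early transition state from one long bond and an exothermic ring closure.

Now we turn to the calculation and take one thing at a time. On the board, C5-C2 and O4-C9 are the two bonds that form, and the new ring holds C2, C5, N1, O4 and C9. The calculation locates a saddle point with a single imaginary frequency of 404i cm-1, and the path has a single stage.

Now the C5-C2 distance. The optimised structure has C5-C2 at 2.22 Å at the transition state. The forecast of 2.12 Å for C5-C2 is 0.10 Å shorter than the calculated value and counts as a hit. Then we cross to the oxygen end of the dipole, and there we find O4-C9 at 2.44 Å. The forecast of 2.62 Å for O4-C9 is 0.18 Å longer than the calculated value. For scale, the computed path gives C5-C2 at 1.51 Å at the product end of the path and O4-C9 at 1.48 Å. Now we watch the atoms move. Of the stretching of the two forming bonds in the imaginary mode, C5-C2 makes up 63%.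

By bond order is meant the Wiberg bond order in the IAO basis, by charge the IAO charge, at B3LYP-D3(BJ)/def2-SVP. With that agreed, how far have the bonds come? We read a C5-C2 bond order of 0.29 at the transition state and an O4-C9 bond order of 0.17. Inside the partners the same structure has a C5-N1 bond order of 2.07, a C2-C9 bond order of 1.55 and an O4-N1 bond order of 1.45. C5-C2 stands at 29% of its change in bond order, and O4-C9 stands at 20% of its change in bond order. On average the two forming bonds stand at 25% of their change in bond order, with a synchronicity of 0.81 at the transition state. The blind forecast that the transition state would be early holds: the transition state is early.

Next comes energy, and we fix our terms before any figure goes up. Unless something else is named, an energy here is an electronic energy at ωB97M-V/def2-TZVP on geometries from B3LYP-D3(BJ)/def2-SVP in the gas phase and a barrier is counted from the separated molecules. We begin with the frontier orbitals of the separate partners. The gap from the HOMO of partner A to the LUMO of partner B at B3LYP-D3(BJ)/def2-SVP, 8.5 eV, is larger than the gap from the HOMO of partner B to the LUMO of partner A at B3LYP-D3(BJ)/def2-SVP, 5.5 eV. What moves between the partners by the saddle point? Partner B has given up 0.13 e of charge at the transition state, and partner A has taken up 0.13 e of charge at the transition state.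

Now the price of reshaping the partners and the return from their contact. The 19.4 kcal/mol of electronic energy to distort partner A, the 5.9 kcal/mol of electronic energy to distort partner B and the electronic interaction energy of -18.3 kcal/mol between them add up to the barrier of 7.0 kcal/mol in electronic energy above the separated molecules at B3LYP-D3(BJ)/def2-SVP in the gas phase. The medium goes on the board next. Going from the gas phase to the SMD (solvation model based on density) continuum model of acetonitrile at B3LYP-D3(BJ)/def2-SVP, in electronic energy, moves the barrier, counted from the separated molecules, by 0.3 kcal/mol: the two values count as about the same. For the other side of the step, the calculation gives a reaction energy of -57.7 kcal/mol in electronic energy between the separate, relaxed molecules of the two sides at ωB97M-V/def2-TZVP//B3LYP-D3(BJ)/def2-SVP in the gas phase.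

Last comes the height of the climb itself, across the functionals. Level after level on the same structures (the saddle point and the minima on both sides, from B3LYP-D3(BJ)/def2-SVP), the barrier in electronic energy above the separated molecules in the gas phase reads 7.0 kcal/mol at B3LYP-D3(BJ)/def2-SVP, 12.2 kcal/mol at M06-2X/6-311+G(d,p), 11.7 kcal/mol at PBE0-D3(BJ)/def2-TZVP, 12.5 kcal/mol at ωB97X-D/6-311+G(d,p) and 12.7 kcal/mol at ωB97M-V/def2-TZVP. The blind forecast of 11.0 kcal/mol for the barrier in electronic energy above the separated molecules at ωB97M-V/def2-TZVP//B3LYP-D3(BJ)/def2-SVP in the gas phase lies 1.7 kcal/mol under the calculated value and counts as a hit.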